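Look at the groups around the reacting atoms in this step, and you will find a hydroxyl group, a methyl group and an acetyl group: `C[C:9](=O)[N:7](C)[C:5](O)=[CH2:6]>>C[C:9](=O)[CH2:6]/[C:5](O)=[N:7]/C`. By its class are meant the steps of two public data sets, computed anew, that share its pattern of bonds formed, broken and changed in order between the same elements.

What does the reactant hold? Its centre is N7, a nitrogen with three carbon neighbours: a methyl group, the carbonyl carbon C9 of the acetyl group, and C5. N7 and the acetyl group make up an amide unit. C5 bears the hydroxyl group and a double bond to C6, and C6 is a terminal methylene carbon with two hydrogens, so C5 and C6 form an enol unit that stands directly on N7. C9 carries its carbonyl oxygen and a methyl group of its own.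

Which bonds have to change? Ask where the acetyl group stands on each side of the arrow. On the left it stands on N7, on the right on C6. So N7-C9 breaks and C9-C6 forms: one bond breaks and one new bond appears. What happens to the double bond? C5-C6 drops to a single bond, and N7-C5 rises to a double bond. Does any hydrogen change its atom? Read the two structures and you see that none does.

And what is new in the product? C6 is now a methylene carbon between C5 and C9, C5 bears its hydroxyl group and a double bond to N7, and N7 has the methyl group as its one remaining substituent. At the saddle point of this step, the reacting atoms C9, C6, C5 and N7 form a ring of four atoms.

The geometries come from B3LYP-D3(BJ)/def2-SVP; the barriers, electronic energies in the gas phase, count from the minimum at the reactant end of the path. 48.1 kcal/mol at M06-2X/def2-TZVP, 46.5 kcal/mol at ωB97M-V/def2-TZVP: this step's barrier moves by -1.6 kcal/mol between the two. Eight of ten of the 196 steps of its class computed alike show a move between -2.2 kcal/mol and 0.0 kcal/mol, with a median of -1.6 kcal/mol: this step lies inside that span. Add the class's median to a barrier at M06-2X/def2-TZVP: in eight of ten or more of these steps the sum lay within 1.6 kcal/mol of the barrier at ωB97M-V/def2-TZVP; on a next step of the class allow for as much. For this step the sum is 46.5 kcal/mol and the barrier at ωB97M-V/def2-TZVP 46.5 kcal/mol: 0.0 kcal/mol apart, within the allowance; without the median added the miss is 1.6 kcal/mol; this step is one of the 196 steps counted.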